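`C[C:1]1=[C:5](c2ccncc2)[CH2:7]C[CH2:4]1`

Look at the ring before anything else. The ring you see here has five members and one double bond. That double bond joins C1 and C5. C1 carries a methyl group, and C5 carries a pyridyl ring. Next to C1 stands C4, which holds H4, and next to C5 stands C7, which holds H7. One unlabelled ring carbon links C4 and C7.

Here is the step, with those labels on it: `C[C:1]1=[C:5](c2ccncc2)[CH2:7]C[CH2:4]1>>C[C:1]1=[CH:4]C[CH:7]=[C:5]1c1ccncc1.[H][H]`. The step drawn here, read from left to right, is a loss of dihydrogen from a five-membered ring (a 1,4-elimination across the ring).

Which bonds must change? H7-H4 forms, while H7-C7 and C4-H4 break. In the drawing, C7-C5 and C1-C4 each rise to a double bond, and C5-C1 drops to a single bond. The ring that comes out holds two double bonds.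

What should you expect from these structures alone? The forecaster reasoned that H7 and H4 would leave through a single cyclic transition state. The forecaster expected the two carbon-hydrogen bonds to lengthen in step with each other. It reasoned that the hydrogen-hydrogen bond would close in that same motion, in one stage. The forecaster argued that the new five-membered diene would be only modestly stabilized, so the transition state should be late and product-like. The forecaster reasoned that stretching two strong carbon-hydrogen bonds would make up the barrier, and that the methyl and pyridyl groups would lower it somewhat.

Now follow the path with three bonds in view: H7-H4, H7-C7 and C4-H4. What follows is electronic energy at B3LYP-D3(BJ)/def2-SVP in the gas phase, with each barrier counted from the minimum at the reactant end of the path, wherever nothing else is named. By bond order is meant the Wiberg bond order in the IAO basis.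

Put your eye on H7 and H4: 8% of the way along the stretch of the path in which the bonds change, the electronic energy at B3LYP-D3(BJ)/def2-SVP in the gas phase lies 32.0 kcal/mol above the minimum at the reactant end of the path; H7-H4 measures 1.50 Å (bond order 0.06), H7-C7 measures 1.23 Å (0.85), C4-H4 measures 1.24 Å (0.84).

Where does the transition state lie? The transition state lies at 41% of the stretch of the path in which the bonds change. The blind forecast that the transition state would be late does not hold: at the transition state the three forming and breaking bonds stand, on average, at 55% of their change in bond order; under 40% counts as early and over 60% as late, so it is central; the per cent of the stretch measures something else, the place on the way.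

How high is the climb? It comes out as a barrier of 65.2 kcal/mol at ωB97M-V/def2-TZVP//B3LYP-D3(BJ)/def2-SVP in the gas phase, in electronic energy, above the minimum at the reactant end of the path. Beside it stands a barrier of 61.4 kcal/mol at B3LYP-D3(BJ)/def2-SVP in the gas phase, in electronic energy, above the minimum at the reactant end of the path. The blind forecast of 65.0 kcal/mol for the barrier in electronic energy above the minimum at the reactant end of the path at B3LYP-D3(BJ)/def2-SVP in the gas phase lies 3.6 kcal/mol over the calculated value.

Now take the two bonds to carbon. Do C4-H4 and H7-C7 change one after the other, or side by side? Along the path C4-H4 and H7-C7 change together, and C4-H4 and H7-C7 are about equally far along at the transition state. As for the timing of the two bonds, the blind forecast that the two bonds would change together along the path is left without a verdict here. The forecast that the path would run in one stage holds: along the path the bonds change in one stage.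

Go on along the path to C7 and C4: 93% of the way along the stretch of the path in which the bonds change, the electronic energy at B3LYP-D3(BJ)/def2-SVP in the gas phase lies 45.1 kcal/mol above the minimum at the reactant end of the path; H7-H4 measures 0.77 Å (bond order 0.92), H7-C7 measures 2.11 Å (0.05), C4-H4 measures 2.11 Å (0.05). At 93% of that stretch the path is not yet at its end: the energy there lies 13.4 kcal/mol above the minimum at the product end of the path. The step carries a reaction energy of 31.7 kcal/mol at B3LYP-D3(BJ)/def2-SVP in the gas phase, in electronic energy, between the minima at the two ends of the path.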